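Given `CC1(O)O[C:4](C)(O)[C:1]1(C)[OH:5]>>CC(O)(O[CH:4](C)O)[C:1](C)=[O:5]`, which bonds change, and how far is the barrier of this step corrected?

The bonds change in a ring of four reacting atoms at the saddle point, joined round it as C4, C1, O5, H5 and back to C4. A class here gathers steps in which the same bonds change; in this step a carbon-hydrogen bond forms, a carbon-carbon bond breaks, a hydrogen-oxygen bond breaks and a carbon-oxygen single bond becomes a double bond; its fellow members are steps that start from one molecule, from two public data sets, recomputed here. The class takes in which changing bonds share an atom and leaves out all else in a structure; in size the members go up to 10 non-hydrogen atoms.

Let us read the reactant slowly. It is a neutral molecule of ten non-hydrogen atoms, six carbons and four oxygens, built on an oxetane: a saturated ring of four atoms, drawn with three carbons and one oxygen. Every carbon of that ring carries a methyl group. C4 is bonded to the ring oxygen and to C1, and it bears a hydroxyl group beside its methyl group. C1 has three carbon neighbours, and its fourth substituent is O5, the oxygen of a hydroxyl group whose hydrogen is H5. The third ring carbon carries no label; it is bonded to C1 and to the ring oxygen, and it too bears a hydroxyl group.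

Now the changes. C4-C1 breaks, which opens the oxetane. O5-H5 breaks and C4-H5 forms. C1-O5 rises to a double bond.

The product is an isomer of the reactant and an open chain. C1 is now a ketone carbon, with O5 as its carbonyl oxygen. C4 now bears the former H5, and the former ring oxygen has become an ether oxygen linking C4 to the unlabelled carbon.

The two barriers are taken from the minimum at the reactant end of the path; one level serves throughout, B3LYP-D3(BJ)/def2-SVP, for geometries and harmonic frequencies too; free energies are for an ideal gas at 1 atm, 298.15 K; in this class one molecule passes through the saddle point. A free energy of activation holds more than the electronic barrier: the changes in zero-point energy and thermal enthalpy, and the entropy change times minus the temperature. This step has an electronic barrier of 76.6 kcal/mol; in free energy it stands at 72.7 kcal/mol: a correction of -3.9 kcal/mol. -0.1 kcal/mol is the entropy term by itself: translation and nearly all rotation of the single molecule carry through to the saddle point unchanged. 191 of this class's steps give a median correction of -5.2 kcal/mol; their middle four fifths span -6.4 kcal/mol to -3.9 kcal/mol; the step told here lies at the upper end of that range. On a further step of the class take 5.2 kcal/mol off the electronic barrier and keep a margin of 1.3 kcal/mol: that held in at least four of five counted steps. Tried on this step: 76.6 kcal/mol with 5.2 kcal/mol taken off comes to 71.4 kcal/mol; the calculation gives 72.7 kcal/mol: 1.3 kcal/mol off, inside the margin.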